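Start with what sits where in the reaction as drawn, `C/[CH:5]=[CH:9]/[CH2:4][O:7]/[CH:8]=[CH:6]/c1ccncc1>>C[C@H:5]([CH:9]=[CH2:4])[C@H:6](c1ccncc1)[CH:8]=[O:7]`. On the left, O7 is an ether oxygen with two carbon arms. One arm begins at C4, a methylene carbon, which is joined to C9. C9 is double-bonded to C5, and C5 carries the methyl group. The other arm begins at C8, which bears one hydrogen and is double-bonded to C6. C6 carries the pyridine ring, attached through the ring carbon opposite the ring nitrogen. Note to self: walk the chain and keep the labels straight, since they do not run in numerical order. It goes C5, C9, C4, O7, C8, C6, so there are six atoms, with a double bond at each end and the ether oxygen inside. Nothing on either side carries a formal charge.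

Now the right side. C6 and C5 are bonded to each other. C6 holds the pyridine ring and an aldehyde group made of C8 and O7. C5 holds the methyl group and a vinyl group made of C9 and C4, with C4 as the methylene end. Both C5 and C6 are stereocentres as drawn.

Which bonds have to change? Comparing the two sides, one carbon-carbon bond forms and one carbon-oxygen bond breaks. The two ends of the chain become neighbours, so C6-C5 forms, and the chain is cut at O7-C4. The double bonds shift along with this. C8-O7 rises to a double bond, and so does C4-C9, while C6-C8 and C9-C5 each drop to a single bond. All of this happens in the same step. At the saddle point the reacting atoms form a ring of six atoms, a chair.

How high is this step, and how much does that depend on the surroundings?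

Each number in a solvent rests on single points at the gas-phase geometries, in electronic energy at B3LYP-D3(BJ)/def2-SVP, and is set against the gas phase; the barrier is counted from the minimum at the reactant end of the path; up to 0.5 kcal/mol counts as about the same. The calculation finds a barrier of 24.3 kcal/mol in the gas phase for this step. In the conductor-like model acetonitrile lowers the barrier by 0.9 kcal/mol and toluene lowers it by 0.4 kcal/mol: the second counts as about the same as in the gas phase. In SMD acetonitrile raises the barrier by 0.1 kcal/mol and toluene raises it by 0.5 kcal/mol: both count as about the same as in the gas phase. Between the conductor-like model and SMD the barrier differs most for acetonitrile: by 1.0 kcal/mol, SMD's being the higher. The charges are IAO charges. The labelled atoms are the chain atoms C4, C5, C6, C8, C9 and O7, and at them C6-C5 forms, O7-C4 breaks, C8-O7 and C4-C9 each rise to a double bond, and C6-C8 and C9-C5 each drop to a single bond. The labelled atoms bear 0.19 e more charge, whatever its sign, at the transition state than at the reactant end of the path. Of every 100 steps computed alike whose labelled atoms bear over 0.10 e more charge, signs aside, at the transition state, acetonitrile in the conductor-like model lowers the barrier in 64, leaves it about the same in 21 and raises it in 15: this step is one of the 64 with the lower barrier; in SMD acetonitrile leaves this step's barrier about the same.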